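`C/[N+:3]([CH2-:2])=[CH:5]\[C:1](C)=O.CCO[C:6]#[CH:4]`

Two bonds to make, C5-C4 and C2-C6, in this reaction: `C/[N+:3]([CH2-:2])=[CH:5]\[C:1](C)=O.CCO[C:6]#[CH:4]>>CCO[C:6]1=[CH:4][C@@H:5]([C:1](C)=O)[N:3](C)[CH2:2]1`. I see no bond drawn as breaking outright.

The step drawn here, read from left to right, is a 1,3-dipolar cycloaddition of an azomethine ylide to an alkyne.

I start with the ylide, `[CH2-:2]/[N+:3](C)=[CH:5]/[C:1](C)=O`. C2 is a methylene end with a formal negative charge. It is bonded to N3, which bears a methyl group and the formal positive charge. N3 is double-bonded to C5. C5 carries one hydrogen and, through C1, the acetyl group.

Now the alkyne, `[CH:4]#[C:6]OCC`. C6 bears the ethoxy group. C4 bears a hydrogen. C4-C6 is a triple bond. The labels fix the pairing: C2 goes to C6, and C5 goes to C4.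

Now the right side, `CCO[C:6]1=[CH:4][C@@H:5]([C:1](C)=O)[N:3](C)[CH2:2]1`. The product as drawn holds a five-membered ring. I walk round it: N3, C2, C6, C4, C5, back to N3. C4-C6 is drawn as a double bond there, and N3-C5 has dropped to a single bond. C2 keeps its two hydrogens and is bonded to N3 and C6. C4 keeps its hydrogen and has a new bond to C5. The ethoxy group stays on C6, the acetyl group stays on C5, and the methyl group stays on N3. C5 is a stereocentre as drawn. The formal charges are gone.

Time to follow the path. Unless something else is named, an energy here is an electronic energy at B3LYP-D3(BJ)/def2-SVP in the gas phase and a barrier is counted from the complex of the two partners. By bond order is meant the Wiberg bond order in the IAO basis. In the transition state the acetyl carbonyl group is s-cis to the reacting N3-C5 double bond.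

Where on the path does the transition state lie? The transition state is reached at 29% of the stretch of the path in which the bonds change. I look at C5-C4 and C2-C6 there. 29% into the stretch of the path in which the bonds change, the electronic energy at B3LYP-D3(BJ)/def2-SVP in the gas phase stands at 8.3 kcal/mol above the complex of the two partners; C5-C4 is 2.63 Å long (bond order 0.17), C2-C6 is 2.26 Å long (0.26).

How high is the barrier? The climb comes out as an 8.3 kcal/mol barrier at B3LYP-D3(BJ)/def2-SVP in the gas phase, in electronic energy, above the complex of the two partners, and beside it stands a 9.0 kcal/mol barrier at ωB97M-V/def2-TZVP//B3LYP-D3(BJ)/def2-SVP in the gas phase, in electronic energy, above the complex of the two partners.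

Is this transition state early or late? Early or late is judged here by the bond orders: on average the two forming bonds have come 22% of their way at the transition state (early under 40%, late over 60%), which makes it early; the place on the way, in per cent of the stretch, is a second measure. Along the path the bonds change in one stage.

I go on along the path and check C5-C4 and C2-C6 again. 75% into the stretch of the path in which the bonds change, the electronic energy at B3LYP-D3(BJ)/def2-SVP in the gas phase stands at 25.9 kcal/mol below the complex of the two partners; C5-C4 is 2.11 Å long (bond order 0.69), C2-C6 is 1.57 Å long (0.93).

From the point at 75% of that stretch the energy has 45.2 kcal/mol yet to fall to the minimum at the product end of the path. The whole step carries a reaction energy of -71.1 kcal/mol at B3LYP-D3(BJ)/def2-SVP in the gas phase, in electronic energy, between the minima at the two ends of the path.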